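We begin with the bond that forms and the bond that breaks, and we put the whole step on the board: `[Pd+:2]([c:4]1c(c2c(s1)nc(O)c(c2O)-c1cccc(Oc2ccccc2)c1)C1CC1)(<-[OH:5][B-:3](O)([c:1]1cccs1)O)<-[P:6](C)(C)c1ccccc1>>[Pd:2]([c:4]1c(c2c(c(-c3cc(Oc4ccccc4)ccc3)c(O)nc2s1)O)C1CC1)(<-[P:6](c1ccccc1)(C)C)(<-[OH:5][B:3](O)O)[c:1]1sccc1`. The bond Pd2-C1 is completed, and C1-B3 is lost. A neural network potential named OrbMol v2 yielded both geometries and energies. Palladium holds C4 of a thiophene fused to a pyridine ring, with a cyclopropyl group beside C4, and it also holds P6 and O5. The pyridine ring carries hydroxyl groups and a phenyl ring that bears a phenoxy group. The phosphine is dimethylphenylphosphine, bound through P6. Boron holds O5, further hydroxyl groups and C1 of a thienyl ring, and that thienyl ring is the group that moves. The step is an aryl transfer from boron to palladium (a transmetalation). The drawing puts a positive charge on palladium and a negative charge on boron at the start, and neither mark remains at the end. The drawing leaves it out, but C1 bridges B3 and Pd2 from the start. What stands across from what on palladium? At the transition state C1 stands opposite P6, and O5 opposite C4. How far does C1 travel between boron and palladium? Pd2-C1 runs from 2.40 Å in the first minimum to 2.14 Å at the saddle point and to 2.04 Å in the second minimum. In the first minimum C1-B3 is 1.65 Å, at the saddle point 1.98 Å. The angle Pd2-C1-B3 is 85° in the first minimum and 78° in the transition structure. What does O5 do along the way? In the first minimum Pd2-O5 is 2.14 Å, at the saddle point 2.14 Å. B3-O5 is 1.55 Å in the first minimum, 1.48 Å at the saddle and 1.40 Å in the second minimum. What does P6 do meanwhile? Pd2-P6 goes from 2.24 Å in the first minimum to 2.29 Å at the transition state and to 2.35 Å in the second minimum. The potential was trained to match ωB97M-V in def2-TZVPD. How does the energy run from start to end? Barriers start from the starting form, in gas-phase electronic energy, if nothing else is said. We write an 8.7 kcal/mol barrier in electronic energy on the board. A single initial conformer underlies the barrier. Beside it we write 8.6 kcal/mol as the free energy of activation at 298 K (low modes treated after Grimme). We also note a return barrier of 11.8 kcal/mol in electronic energy. The step ends 3.1 kcal/mol below its start in electronic energy. In free energy at 298 K, the end minus the start is -3.7 kcal/mol. Only this one step of the cycle was calculated.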